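How far along its path does the saddle point of this step lie, and where does that stand among the steps of its class?

Let us begin at the reactant end of the path, before any bond has started to change. The reaction as drawn is `CC(C)C[C:7]1=[C:4](C)[CH2:6][C:8](=[O:3])[CH2:5]1>>CC(C)C[C:7]([C:4](C)=[CH2:6])=[CH2:5].[C-:8]#[O+:3]`. As drawn, from left to right, this step is a cheletropic loss of carbon monoxide from a cyclic ketone to a diene.

Take the reactant, `C[C:4]1=[C:7](CC(C)C)[CH2:5][C:8](=[O:3])[CH2:6]1`, and walk around it atom by atom. It is a cyclic ketone with a five-membered ring, and all five ring atoms are carbons. C8 is the carbonyl carbon, and O3 is the oxygen double-bonded to it. On one side of C8 stands C5, on the other side C6, and each of these two is a methylene group carrying two hydrogens. C5 is bonded to C7, C6 is bonded to C4, and C7 and C4 are joined by the one carbon-carbon double bond of the ring. C7 and C4 therefore each stand two bonds away from C8.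

Now the groups at these atoms. C7 bears an isobutyl group, attached through that group's methylene carbon. C4 bears a methyl group. C8 carries no hydrogen, and its neighbours are C5, C6 and O3.

Next, what changes between the two ends. Two bonds break in this step, C5-C8 and C6-C8, and both of them end at the carbonyl carbon. No new bond forms between atoms that were apart in the reactant. C8 and O3 leave as a separate molecule, carbon monoxide, `[C-:8]#[O+:3]`, drawn with a triple bond between C8 and O3 in place of the double bond of the ketone, with a formal negative charge on C8 and a formal positive charge on O3. What stays behind is the open-chain diene `[CH2:6]=[C:4](C)[C:7](=[CH2:5])CC(C)C`, which has no ring. In it, C5-C7 rises to a double bond and C4-C6 rises to a double bond, while C7-C4 drops to a single bond. C5 and C6 are now the two methylene ends of the diene, and the inner carbons C7 and C4 still bear the isobutyl group and the methyl group.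

Energies are electronic, at B3LYP-D3(BJ)/def2-SVP in the gas phase, counted from the minimum at the reactant end of the path; how far a bond has come means the share made of its change in Wiberg bond order between the path's two ends. This step's barrier is 56.6 kcal/mol and its reaction energy +32.2 kcal/mol. The saddle point in numbers: C5-C8 2.11 Å (bond order 0.41) and C6-C8 2.13 Å (bond order 0.40). At the saddle point the two breaking bonds have come 58% of their way on the mean; its class, 333 steps computed alike, has a median of 58%, with eight of ten from 56% to 60%: this step lies inside that span. Of these steps the half with a reaction energy of +28.4 kcal/mol or under has its saddle points at a median of 57%, the other half at 58%: within a point of each other: in this class the two halves do not part; this step is of the more uphill half. The 87 classes computed alike, cut in three by their median reaction energies: in the most downhill third (-107.9 kcal/mol to -31.5 kcal/mol) the classes' saddle points lie at a median of 27%, in the middle third at 39%, in the third at the uphill end (-9.5 kcal/mol to +39.7 kcal/mol) at 51%; this step's class, at +28.4 kcal/mol, is of the last third; for related steps textbooks know this direction, the more downhill the earlier the saddle point, as the Hammond postulate. Within 2 points of the median of this step's class: there lie eight of ten or more of its steps, and so much a next step of the class has to allow for. B3LYP-D3(BJ)/def2-SVP puts this step's reaction energy too high: on the same geometries ωB97M-V/def2-TZVP gives +27.5 kcal/mol. At ωB97M-V/def2-TZVP the median reaction energy for this step's class would be about +24 kcal/mol in place of +28.4 kcal/mol.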